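`n1cnc(c2c(cn([CH2:8][CH:4]3[CH2:7][CH2:2][N:5]([CH2:1][CH2:9]3)[C:6]([CH:3]=C)=O)c12)-c1ccc(cc1)C(F)(F)F)N`

The ring atoms C2-C7-C4-C9-C1-N5 are the part that moves, and your question was how much it costs them to get out of the chair. Here is the molecule: `n1cnc(c2c(cn([CH2:8][CH:4]3[CH2:7][CH2:2][N:5]([CH2:1][CH2:9]3)[C:6]([CH:3]=C)=O)c12)-c1ccc(cc1)C(F)(F)F)N` N5 carries the acryloyl group through the carbonyl carbon C6, and C4 carries C8, the methylene that leads to the heteroaryl group. The step is a piperidine ring leaving its chair. The chair is the one in which C8 on C4 is equatorial. The two minima are a chair and a twist-boat. The source of geometries and energies is OrbMol v2 (a neural network potential).

A forecaster looked only at the drawing and the motion. The forecaster reasoned that N5, as an amide nitrogen, stayed nearly planar and conjugated with the carbonyl on C6, which flattened the ring there, removed some of the torsional cost of distortion, and put the twist-boat a little below its cyclohexane penalty. The amide plane was taken to hold C1 and C2 near the carbonyl oxygen and the vinyl end, yet those contacts looked mild and little changed by twisting, with no rotation about N5-C6. At C4, the forecaster let C8 and its heteroaryl group swing along in a roomy pseudo-equatorial place for only a little gauche cost against C7 or C9, and set the distant aromatic system aside in the gas phase. The barrier was pictured as a half-chair-like state with near-eclipsing along C7-C4-C9 and the neighbouring bonds. With the substituent on C4 sitting in that eclipsed region, part of the relief from the planar nitrogen was thought to be lost, and the forecaster committed to a barrier near the cyclohexane value.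

Now for the calculation, and the answer to your question. Barriers count from the starting form, as gas-phase electronic energy, unless noted. The path from the chair passes through a saddle point 6.7 kcal/mol above the start in electronic energy and carries a free energy barrier of 6.7 kcal/mol at 298 K (low modes treated after Grimme). The path began from one initial conformer. Set the forecast beside that figure. For the barrier in electronic energy the forecast was 10.0 kcal/mol, 3.3 kcal/mol too high. Where does the step end? The end lies 3.9 kcal/mol above the start in electronic energy. That leaves 2.8 kcal/mol in electronic energy for the reverse step. The free energy of the step at 298 K comes to 3.7 kcal/mol. The guess for the end minus the start in electronic energy, 4.6 kcal/mol, turned out 0.7 kcal/mol too high. What does N5 do along the way? In the chair the angle sum at N5 is about 355°, at the saddle point 360°, in the twist-boat about 360°. The tilt about C6-N5, counted from flat, is about 0° at the saddle. Those are the geometries around the amide at the points along the path. The potential aims to copy ωB97M-V in def2-TZVPD. How far does the ring as a whole travel? The ring's puckering amplitude moves from 0.57 Å through 0.62 Å in the transition structure to 0.76 Å. The step ends before the other chair, which was not calculated.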